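`C[N-:7][N+:6]#[C:3]C1CC1.CS(=O)(=O)[C:4]#[N:8]`

Two new bonds have to be made, C3-N8 and N7-C4, as you see in the reaction as drawn: `C[N-:7][N+:6]#[C:3]C1CC1.CS(=O)(=O)[C:4]#[N:8]>>CS(=O)(=O)[c:4]1[n:7](C)[n:6][c:3](C2CC2)[n:8]1`. Nothing has to break outright. As drawn, from left to right, this step is a 1,3-dipolar cycloaddition of a nitrile imine to a cyano group. Partner A is `C[N-:7][N+:6]#[C:3]C1CC1`, which bears C3, N6 and N7, and partner B is `CS(=O)(=O)[C:4]#[N:8]`, which bears C4 and N8.

Look at the groups on the reacting atoms. C3 carries a cyclopropyl ring, N7 a methyl group and C4 a methylsulfonyl group. Now look at the right-hand side of the drawing: the product holds a five-membered ring with three nitrogen atoms in it. What about the two triple bonds on the left, C3-N6 and N8-C4? Both stay in place, as bonds of that ring.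

So what do you have to settle? How far apart are the reacting atoms at the transition state? How far has each bond come there? Which partner gives electrons? And how high is the climb?

Start with the distances. The saddle point shows 2.56 Å for C3-N8 and 2.12 Å for N7-C4 at the transition state. Set beside them C3-N8 measuring 1.37 Å at the product end of the path and N7-C4 measuring 1.35 Å.

Distances are one measure, and bond orders are another. For what follows, the charges are IAO charges and the bond orders are of Wiberg's kind, in the IAO basis, at B3LYP-D3(BJ)/def2-SVP. The saddle point has C3-N8 with a bond order of 0.12 at the transition state and N7-C4 with a bond order of 0.26. How far along the way is that? C3-N8 has covered 8% of the way to its product bond order, and N7-C4 has covered 17% of the way to its product bond order. On average the two forming bonds stand at 13% of their change in bond order. And the two triple bonds? The same structure holds C3-N6 with a bond order of 2.15 and N8-C4 with a bond order of 2.65. Where, then, does this point lie between the two ends of the path? The transition state is early.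

Now, which partner gives electrons? Partner A has given up 0.23 e of charge at the transition state, and partner B has taken up 0.23 e of charge at the transition state. You can follow this on one atom of each partner. Partner A has N7 with a charge of -0.29 e at the reactant end of the path and N7 with a charge of -0.22 e at the transition state. Partner B has N8 with a charge of -0.21 e at the reactant end of the path and N8 with a charge of -0.29 e at the transition state.

How high is the climb, then? Unless something else is named, an energy here is an electronic energy at ωB97M-V/def2-TZVP on geometries from B3LYP-D3(BJ)/def2-SVP in the gas phase and a barrier is counted from the complex of the two partners. The calculation finds a 3.2 kcal/mol barrier at ωB97M-V/def2-TZVP//B3LYP-D3(BJ)/def2-SVP in the gas phase, in electronic energy, above the complex of the two partners. And where does the step end? The path closes with a -91.4 kcal/mol reaction energy at ωB97M-V/def2-TZVP//B3LYP-D3(BJ)/def2-SVP in the gas phase, in electronic energy, between the minima at the two ends of the path.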